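How high is the barrier for this step, and what does its transition state look like?

On seeing `CCC(=O)[c:9]1[n:5][n:10][cH:7][n:2][n:11]1.[CH:6]#[CH:1]>>CCC(=O)[C@@:9]12[N:5]=[N:10][C@@H:7]([N:2]=[N:11]1)[CH:1]=[CH:6]2`, the forecaster thought of the ring with its four nitrogens as strongly electron-deficient. As drawn, from left to right, this step is a Diels-Alder reaction of an azine with an alkyne. Partner A is `CCC(=O)[c:9]1[n:5][n:10][cH:7][n:2][n:11]1`, which bears N2, N5, C7, C9, N10 and N11, and partner B is `[CH:6]#[CH:1]`, which bears C1 and C6.

Take the drawing slowly before anything else. Partner A is a six-membered ring. C9 carries the propanoyl group, C7 carries a single hydrogen, and the two sit opposite each other in that ring. Two bonds form, C9-C6 and C7-C1, so partner B ends up as a bridge across the ring.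

Now let me walk you through what somebody would conclude from the drawing alone. The forecaster reasoned that partner B would donate from its pi system into the empty orbital of partner A. It reasoned that the ketone group on C9 should withdraw further electron density and lower the barrier. The forecaster judged partner B a poor partner that must bend at the transition state, and it concluded that this should hold back the gain from the ketone group.

The forecaster expected the two forming bonds to be unequal. The forecaster reasoned that C7 would be the easier end to reach and that C7-C1 should be the shorter bond. The propanoyl group on C9 should get in the way of the approach, and the forecaster expected C9-C6 to be the longer bond. It argued that the carbonyl would draw off some of the orbital coefficient at C9. The forecaster pictured partner B clearly bent and the ring puckered, and it concluded that the transition state would be central.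

Now we can open the calculation and take the questions one at a time. Start at the saddle point itself, which has a single imaginary frequency of 460i cm-1; the path runs in one stage. Of the stretching of the two forming bonds in the imaginary mode, C9-C6 makes up 47%; of the stretching of the two forming bonds in the imaginary mode, C7-C1 makes up 53%.

We begin with the bond at the propanoyl end. The optimised structure has C9-C6 at 2.17 Å at the transition state, and the forecast of 2.32 Å for C9-C6 is 0.15 Å longer than the calculated value and counts as a hit. Over at the hydrogen end, the saddle point has C7-C1 at 2.19 Å; the forecast of 2.17 Å for C7-C1 is 0.02 Å shorter than the calculated value and counts as a hit. Along the path C7-C1 and C9-C6 change together. The path ends with C9-C6 at 1.48 Å at the product end of the path and C7-C1 at 1.49 Å.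

With the geometry in hand, we can turn to the height of the climb. Unless the sentence names something else, read every energy as electronic energy at ωB97M-V/def2-TZVP on geometries from B3LYP-D3(BJ)/def2-SVP in the gas phase and every barrier as measured from the separated molecules. With the saddle point and the minima on both sides kept as optimised at B3LYP-D3(BJ)/def2-SVP, the barrier in electronic energy above the separated molecules in the gas phase comes to 10.0 kcal/mol at B3LYP-D3(BJ)/def2-SVP, 15.5 kcal/mol at B3LYP/6-31G(d), 15.1 kcal/mol at ωB97X-D/6-311+G(d,p), 16.4 kcal/mol at ωB97X-D/def2-TZVP and 14.3 kcal/mol at ωB97M-V/def2-TZVP. The blind forecast of 20.0 kcal/mol for the barrier in electronic energy above the separated molecules at ωB97M-V/def2-TZVP//B3LYP-D3(BJ)/def2-SVP in the gas phase lies 5.7 kcal/mol over the calculated value. For the step from one side to the other, the calculation arrives at a reaction energy of -44.8 kcal/mol between the separate, relaxed molecules of the two sides, in electronic energy at ωB97M-V/def2-TZVP//B3LYP-D3(BJ)/def2-SVP in the gas phase.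

That leaves the look of the transition state, which needs a word on what we count. The bond orders are of Wiberg's kind, in the IAO basis and the charges are IAO charges, at B3LYP-D3(BJ)/def2-SVP. The forming bonds show a C9-C6 bond order of 0.31 at the transition state and a C7-C1 bond order of 0.31. Inside partner B the saddle point has a C6-C1 bond order of 2.57, and inside partner A it has an N11-N2 bond order of 1.58 and an N5-N10 bond order of 1.58. As for charge, partner A has taken up 0.10 e of charge at the transition state, and partner B has given up 0.10 e of charge at the transition state.

How far along are the two forming bonds? C9-C6 stands at 29% of its change in bond order at the transition state, and C7-C1 stands at 30% of its change in bond order. At the transition state, C7-C1 and C9-C6 are about equally far along, with a synchronicity of 1.00 at the transition state. On average the two forming bonds stand at 30% of their change in bond order at the transition state. The blind forecast that the transition state would be central does not hold: this is an early transition state.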